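Notes to self. Looking at `Cl[C:1]([CH:7]=[CH2:9])=[CH2:3].CC[C:6](C)=[S:2]>>CC[C@@:6]1(C)[CH2:9][CH:7]=[C:1](Cl)[CH2:3][S:2]1`, the groups at or next to the reacting atoms are a chlorine on C1 and a methyl and an ethyl on C6. The step drawn here, read from left to right, is a hetero-Diels-Alder reaction of a diene with a thiocarbonyl compound. The left side holds two molecules. `[CH2:9]=[CH:7][C:1](=[CH2:3])Cl` is the diene, a chain of four carbons running C3, C1, C7, C9, with double bonds at C1-C3 and C9-C7 and a single bond at C7-C1; C3 and C9 are its methylene ends, and C7 carries one hydrogen. `CC[C:6](C)=[S:2]` is the thiocarbonyl compound, an open chain with a double bond at C6-S2 and no hydrogen on C6. The right side holds one molecule, `CC[C@@:6]1(C)[CH2:9][CH:7]=[C:1](Cl)[CH2:3][S:2]1`, a six-membered ring that runs S2, C3, C1, C7, C9, C6. Two bonds form: C9-C6 joins one methylene end of the diene to the thiocarbonyl carbon, and C3-S2 joins the other methylene end to the sulfur. C6-S2 drops to a single bond. C1-C3 drops to a single bond, and C9-C7 drops to a single bond. C7-C1 rises to a double bond, the one double bond of the ring. C6 is a stereocentre in the product, drawn as a single configuration.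

All energies are electronic energies in the gas phase; a reaction energy is the difference between the separate, relaxed molecules of the two sides; both levels are run on one set of geometries, from B3LYP-D3(BJ)/def2-SVP. At B3LYP-D3(BJ)/def2-SVP this step's reaction energy is -39.2 kcal/mol; at ωB97M-V/def2-TZVP it is -41.2 kcal/mol; the shift is -2.0 kcal/mol. Over 160 counted steps of this class, the median shift is -3.8 kcal/mol and eight of ten fall between -5.9 kcal/mol and -1.6 kcal/mol; among those counted, this step lies inside that span. For a further step in this class, take 3.8 kcal/mol off its reaction energy at B3LYP-D3(BJ)/def2-SVP to estimate the one at ωB97M-V/def2-TZVP, usually to within 2.2 kcal/mol, that span's farthest reach from its median; what the margin covers is the shift's spread among the counted steps, not the error of either level; in this class the margin exceeds half of the median shift (2.2 kcal/mol against 3.8 kcal/mol): eight of ten counted steps shift the same way, by anything from -5.9 kcal/mol to -1.6 kcal/mol, so the rule gives the direction rather than the size. Worked on this step, -39.2 kcal/mol less 3.8 kcal/mol makes -43.0 kcal/mol, where ωB97M-V/def2-TZVP gives -41.2 kcal/mol; the two values lie 1.8 kcal/mol apart, inside the margin; if the 3.8 kcal/mol is left out, the gap comes to 2.0 kcal/mol.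

How often such an estimate holds was counted on some computed cases of the class; for further cases it may hold less often.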